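A: Here is the step: `Clc1cccc(/[CH:6]=[CH:1]/[CH2:2][B:7]2OCCO2)c1>>Clc1cccc([C@@H:6]([CH:1]=[CH2:2])[B:7]2OCCO2)c1`. The bond B7-C6 has to form and B7-C2 has to break.

B: What happens to the three carbons between those two positions?

A: On the left, B7 sits on C2, a methylene carbon, and C6 is joined to C1 by a double bond. On the right, B7 sits on C6, which also carries the chlorophenyl ring and a hydrogen. As drawn, C1-C6 drops to a single bond and C2-C1 rises to a double bond, which leaves a terminal vinyl group on C6. The five-membered ring of boron, two oxygens and two carbons is drawn alike on both sides, and so is the chlorine on the aromatic ring.

B: The step drawn here, read from left to right, is a 1,3-borotropic shift of an allylboron compound.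

A: The saddle point and the minima on both sides were optimised at B3LYP-D3(BJ)/def2-SVP. Each other level here is a single point on those geometries.

B: Then three questions are open. How high is the barrier at that level, how far does the number differ at the other levels, and what does the reaction energy come to?

A: What follows is electronic energy at B3LYP-D3(BJ)/def2-SVP in the gas phase wherever nothing else is named, with each barrier counted from the reactant at its lowest located minimum.

B: Shifts before barriers, then, one level at a time. What does M06-2X/6-31G(d) do?

A: In electronic energy in the gas phase, the change from B3LYP-D3(BJ)/def2-SVP to M06-2X/6-31G(d)//B3LYP-D3(BJ)/def2-SVP lowers the barrier, counted from the reactant at its lowest located minimum, by 3.8 kcal/mol.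

B: And ωB97X-D/def2-SVP?

A: In electronic energy in the gas phase, the change from B3LYP-D3(BJ)/def2-SVP to ωB97X-D/def2-SVP//B3LYP-D3(BJ)/def2-SVP lowers the barrier, counted from the reactant at its lowest located minimum, by 2.3 kcal/mol.

B: Now the barriers themselves, for the same saddle point.

A: Keeping the structures of the saddle point and of the minima on both sides as B3LYP-D3(BJ)/def2-SVP gave them, the barrier in electronic energy above the reactant at its lowest located minimum in the gas phase is 41.9 kcal/mol at B3LYP-D3(BJ)/def2-SVP, 38.1 kcal/mol at M06-2X/6-31G(d) and 39.6 kcal/mol at ωB97X-D/def2-SVP.

B: That leaves the two ends of the step. What lies between the allyl compound on the left and its rearranged isomer on the right?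

A: The calculation assigns the step a reaction energy in electronic energy between the separate, relaxed molecules of the two sides at B3LYP-D3(BJ)/def2-SVP in the gas phase that comes to 5.9 kcal/mol. Next comes a reaction energy in electronic energy between the separate, relaxed molecules of the two sides at M06-2X/6-31G(d)//B3LYP-D3(BJ)/def2-SVP in the gas phase that comes to 5.4 kcal/mol. The third figure is a reaction energy in electronic energy between the separate, relaxed molecules of the two sides at ωB97X-D/def2-SVP//B3LYP-D3(BJ)/def2-SVP in the gas phase that comes to 5.0 kcal/mol.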